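`CC(C)=[C:3]1[O:8][C:7](=O)[C@@H:5]1c1ncco1`

Can you find the two bonds that have to break, C5-C7 and O8-C3, and the two that have to rise to a double bond, C5-C3 and C7-O8? Read them off the reaction as drawn: `CC(C)=[C:3]1[O:8][C:7](=O)[C@@H:5]1c1ncco1>>CC(C)=[C:3]=[CH:5]c1ncco1.O=[C:7]=[O:8]`. As drawn, from left to right, this step is a loss of carbon dioxide from a 4-alkylidene beta-lactone to an allene.

What do you have on the left? You have a four-membered ring whose atoms run C3, O8, C7, C5 and back to C3. C7 carries a carbonyl oxygen outside the ring and is bonded to the ring oxygen O8 and to C5, which makes it the carbonyl carbon of the lactone. C3 stands between O8 and C5, and outside the ring it has a double bond to a carbon bearing two methyl groups. And C5? It is the stereocentre as drawn, and it carries one hydrogen and an oxazole ring, attached through the oxazole carbon that stands between the nitrogen and the oxygen.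

Now look at the four sides of the lactone ring. C5-C7 breaks and O8-C3 breaks, and these two sides share no atom. The other two sides stay: C5-C3 rises to a double bond, and C7-O8 rises to a double bond. No bond forms between atoms that were apart on the left, and no bond of the oxazole ring changes.

What comes out? C7 leaves with O8 and its carbonyl oxygen as `O=C=O`. The other product is `CC(C)=[C:3]=[CH:5]c1ncco1`, in which C3 now bears two double bonds and no oxygen, and C5 bears its hydrogen, the oxazole ring and a double bond to C3.

Counted from the reactant at its lowest located minimum: electronic energies, gas phase, geometries from B3LYP-D3(BJ)/def2-SVP throughout. Between B3LYP-D3(BJ)/def2-SVP and ωB97M-V/def2-TZVP this step's barrier moves by +3.5 kcal/mol: from 43.3 kcal/mol to 46.8 kcal/mol. The 39 steps of its class computed alike show +3.8 kcal/mol in the median for that change, eight of ten between +3.2 kcal/mol and +4.4 kcal/mol: this step lies inside that span. In eight of ten or more of these steps the class's median, added to the barrier at B3LYP-D3(BJ)/def2-SVP, gave the barrier at ωB97M-V/def2-TZVP to within 0.6 kcal/mol: on a next step of the class computed alike allow for that much. For this step the sum is 47.1 kcal/mol and the barrier at ωB97M-V/def2-TZVP 46.8 kcal/mol: 0.3 kcal/mol apart, within the allowance; with nothing added the two barriers lie 3.5 kcal/mol apart; this step is itself among the 39 steps counted.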